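How high is the barrier for this ring closure, and how close did a forecast from the structures alone come to the calculation?

Begin with what the forecaster could see: the drawn structures, the bonds that change, the level of calculation and what was being asked. It could see no number from the calculation, so every energy, length and charge lay out of its view. Here is the reaction as drawn: `Cl[C:9]([CH:4]=[C:6]=[O:5])=[O:1].COCC[C:10](C)=[O:7]>>COCC[C@:10]1(C)[O:1][C:9](Cl)=[CH:4][C:6](=[O:5])[O:7]1`. As drawn, from left to right, this step is a [4+2] cycloaddition of an alpha-oxoketene with a carbonyl compound to a 1,3-dioxin-4-one. Partner A is `[O:5]=[C:6]=[CH:4][C:9](=[O:1])Cl`, which bears O1, C4, O5, C6 and C9, and partner B is `COCC[C:10](C)=[O:7]`, which bears O7 and C10.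

Read the drawing atom by atom. In partner A, C9 carries the chlorine and the carbonyl oxygen O1, and C4 joins C9 to C6, the central carbon of the ketene unit, which ends in O5. In partner B, C10 carries a methyl group, a methoxyethyl chain and the carbonyl oxygen O7. The new bonds are O1-C10 and C6-O7. C9-C4 rises to a double bond. O1-C9 drops to a single bond, C4-C6 drops to a single bond, and C10-O7 drops to a single bond. The product holds a six-membered ring.

The forecaster reasoned that C6 would be strongly electrophilic and that the neighbouring chlorocarbonyl group would make it even more so. It expected O7 to reach C6 with little reorganization. The forecaster reasoned that O1 would be a poor nucleophile and that C10 would become electrophilic only once charge had built up on O7. It expected C6-O7 to be the shorter of the two forming bonds at the transition state and O1-C10 to stay the longer one. The forecaster judged that partner A would be a very reactive partner and that its chlorine would lower the empty orbital further. The forecaster also thought that partner B, a dialkyl ketone, would be sluggish. It judged that these two effects would partly offset each other in the barrier. The forecaster concluded that the transition state would be central, with one bond largely made and the other only partly formed.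

Energies come next: the level is ωB97M-V/def2-TZVP//B3LYP-D3(BJ)/def2-SVP in the gas phase and the energies are given in electronic energy, unless something else is named; a barrier is counted from the separated molecules. For this step the calculation gives a 2.7 kcal/mol barrier in electronic energy above the separated molecules at ωB97M-V/def2-TZVP//B3LYP-D3(BJ)/def2-SVP in the gas phase. The blind forecast of 17.0 kcal/mol for the barrier in electronic energy above the separated molecules at ωB97M-V/def2-TZVP//B3LYP-D3(BJ)/def2-SVP in the gas phase was 14.3 kcal/mol too high. For the step as a whole, the computed figure is a reaction energy of -19.9 kcal/mol in electronic energy between the separate, relaxed molecules of the two sides at ωB97M-V/def2-TZVP//B3LYP-D3(BJ)/def2-SVP in the gas phase.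

What does it cost to bring the partners into shape? The electronic distortion energy of partner B at B3LYP-D3(BJ)/def2-SVP in the gas phase, 4.4 kcal/mol, is smaller than that of partner A, 22.7 kcal/mol. Against this stands an electronic interaction energy of -29.0 kcal/mol between the two distorted partners at the transition state at B3LYP-D3(BJ)/def2-SVP in the gas phase.

Now the geometry. The optimised structure has an O1-C10 distance of 2.29 Å at the transition state. The forecast of 2.30 Å for O1-C10 was 0.01 Å too long, which counts as a hit. The other new bond comes with a C6-O7 distance of 1.72 Å. The forecast of 1.80 Å for C6-O7 was 0.08 Å too long, which counts as a hit. Once the ring has closed, the two bonds stand at an O1-C10 distance of 1.46 Å at the product end of the path and a C6-O7 distance of 1.38 Å.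

Now for charge and bonding: charges are IAO charges and bond orders are Wiberg bond orders in the IAO basis, at B3LYP-D3(BJ)/def2-SVP. Between the partners, partner A has taken up 0.30 e of charge at the transition state, and partner B has given up 0.30 e of charge at the transition state. The two new bonds show an O1-C10 bond order of 0.12 at the transition state and a C6-O7 bond order of 0.49. Within partner A the structure has a C9-C4 bond order of 1.27, a C4-C6 bond order of 1.35 and an O1-C9 bond order of 1.66. The ketone carbonyl of partner B shows a C10-O7 bond order of 1.56.

How far has each new bond come? O1-C10 has covered 13% of the way to its product bond order, and C6-O7 has covered 49% of the way to its product bond order. On average the two forming bonds stand at 31% of their change in bond order. As for the position of the saddle point, the blind forecast that the transition state would be central does not hold: the saddle point is early.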